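The ring of reacting atoms at the saddle point of `[CH:3]#[N+:5][NH-:1].C/[CH:8]=[CH:6]\C=O>>C[C@@H:8]1[NH:1][N:5]=[CH:3][C@@H:6]1C=O` has five atoms: C3, N5, N1, C8 and C6. The step drawn here, read from left to right, is a 1,3-dipolar cycloaddition of a nitrile imine to an alkene. In `[CH:3]#[N+:5][NH-:1]`, C3 carries one hydrogen and a triple bond to N5, which bears the positive formal charge; N1 carries one hydrogen and the negative formal charge. In `C/[CH:8]=[CH:6]\C=O`, a methyl group stands on C8 and a carbonyl group on C6, and these two carbons share a double bond. Two bonds form: C3-C6 and N1-C8. C6-C8 drops to a single bond, and C3-N5 is drawn double on the right-hand side. N1 and N5 stay joined, so the new bonds close a ring that carries the methyl group on C8 and the carbonyl group on C6. At the saddle point, the carbonyl group on C6 is s-trans to the reacting C6-C8 double bond.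

The saddle point and the minima on both sides were optimised at B3LYP-D3(BJ)/def2-SVP, and every other level here is a single point on those geometries. How high is the barrier at each level, and how far does each number differ from the value at the geometry's own level? Unless something else is named, an energy here is an electronic energy at B3LYP-D3(BJ)/def2-SVP in the gas phase and a barrier is counted from the separated molecules. The calculation on the optimised structures yields a barrier that comes to 2.9 kcal/mol in electronic energy above the separated molecules at B3LYP-D3(BJ)/def2-SVP in the gas phase. With the functional kept and the basis set changed, the same structures yield a barrier that comes to 1.4 kcal/mol in electronic energy above the separated molecules at B3LYP-D3(BJ)/6-31G(d)//B3LYP-D3(BJ)/def2-SVP in the gas phase. A second starting point yields a barrier that comes to 9.0 kcal/mol in electronic energy above the complex of the two partners at B3LYP-D3(BJ)/6-31G(d)//B3LYP-D3(BJ)/def2-SVP in the gas phase. The depth of the complex is no sharp number here: in a double-zeta basis close partners borrow each other's basis functions, and that lowers both the complex and the transition state by a few kcal/mol against the separated molecules. The next two levels take a different functional and basis set, and the structures remain those optimised above. The first of them assigns this saddle point a barrier that comes to 4.5 kcal/mol in electronic energy above the separated molecules at ωB97M-V/def2-TZVP//B3LYP-D3(BJ)/def2-SVP in the gas phase. The second assigns it a barrier that comes to 6.3 kcal/mol in electronic energy above the separated molecules at ωB97X-D/def2-TZVP//B3LYP-D3(BJ)/def2-SVP in the gas phase.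

Now the whole step, from the two reactants to the ring product. The computed value at the geometry's own level is a reaction energy that comes to -58.0 kcal/mol in electronic energy between the separate, relaxed molecules of the two sides at B3LYP-D3(BJ)/def2-SVP in the gas phase. Next in the same order stands a reaction energy that comes to -59.9 kcal/mol in electronic energy between the separate, relaxed molecules of the two sides at B3LYP-D3(BJ)/6-31G(d)//B3LYP-D3(BJ)/def2-SVP in the gas phase. The two remaining levels give a reaction energy that comes to -65.6 kcal/mol in electronic energy between the separate, relaxed molecules of the two sides at ωB97M-V/def2-TZVP//B3LYP-D3(BJ)/def2-SVP in the gas phase and a reaction energy that comes to -62.9 kcal/mol in electronic energy between the separate, relaxed molecules of the two sides at ωB97X-D/def2-TZVP//B3LYP-D3(BJ)/def2-SVP in the gas phase.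

What separates each barrier from the one at the geometry's own level? Taking the levels in the same order, from B3LYP-D3(BJ)/def2-SVP to B3LYP-D3(BJ)/6-31G(d)//B3LYP-D3(BJ)/def2-SVP the barrier, counted from the separated molecules, falls by 1.5 kcal/mol; both barriers are in electronic energy in the gas phase. Next, from B3LYP-D3(BJ)/def2-SVP to ωB97M-V/def2-TZVP//B3LYP-D3(BJ)/def2-SVP the barrier, counted from the separated molecules, rises by 1.6 kcal/mol; both barriers are in electronic energy in the gas phase. Last, from B3LYP-D3(BJ)/def2-SVP to ωB97X-D/def2-TZVP//B3LYP-D3(BJ)/def2-SVP the barrier, counted from the separated molecules, rises by 3.4 kcal/mol; both barriers are in electronic energy in the gas phase.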